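Which bonds have to be made and broken in `[CH:6]#[N+:4][CH2-:2].C/[CH:1]=[CH:5]/C>>C[C@@H:1]1[CH:6]=[N:4][CH2:2][C@H:5]1C`, and what stands on each side of the step?

As drawn, from left to right, this step is a 1,3-dipolar cycloaddition of a nitrile ylide to an alkene.

The new bonds are C6-C1 and C2-C5; no bond is broken outright, and C1-C5 drops to a single bond. Two molecules stand on the left. The nitrile ylide `[CH:6]#[N+:4][CH2-:2]` is a chain of three heavy atoms, with C6 triply bonded to N4 and the methylene carbon C2 singly bonded to N4. N4 carries the formal positive charge and C2 the formal negative charge. The alkene `C/[CH:1]=[CH:5]/C` is drawn as the E isomer, with its double bond between C1 and C5. C1 and C5 each carry a methyl group, while C6 bears one hydrogen and C2 two. One molecule stands on the right: `C[C@@H:1]1[CH:6]=[N:4][CH2:2][C@H:5]1C`, a cyclic imine. Its ring has five members, four carbons and one nitrogen. The carbon-nitrogen triple bond of the ylide appears there as a double bond, and the product carries no formal charge. C1 and C5 are stereocentres in the product, each with its configuration drawn.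

Both reaction energies are taken between the separate, relaxed molecules of the two sides, the reactant side's energy being taken off the product side's; everything here is at B3LYP-D3(BJ)/def2-SVP in the gas phase, the geometries and harmonic frequencies too; throughout this class two molecules become one; free energies are for ideal gases at 298.15 K, each species at 1 atm. A correction of +19.0 kcal/mol leads from this step's reaction energy of -68.7 kcal/mol in electronic energy to -49.7 kcal/mol in free energy. +14.0 kcal/mol is the entropy term by itself: two freely moving molecules have become one, which trades translation and rotation for vibration; the remaining +5.0 kcal/mol of the correction comes from zero-point energy and thermal enthalpy. Over 22,021 computed steps of every class in which two molecules become one (up to 28 non-hydrogen atoms), around a median of +18.1 kcal/mol, four in five of the corrections lie from +16.1 kcal/mol to +19.7 kcal/mol; a step of an unknown class can go by this: add 18.1 kcal/mol to its electronic reaction energy, give or take 2.0 kcal/mol. The margin is too narrow for some kinds of joining, though, whose correction is only about 15 kcal/mol. Counting this class alone, 262 steps give a median correction of +19.4 kcal/mol, four in five between +18.3 kcal/mol and +20.3 kcal/mol; the step told here stands inside that range. On a further step of the class the estimate of the reaction energy in free energy is its electronic reaction energy plus 19.4 kcal/mol, give or take 1.1 kcal/mol, that range's farthest reach from its median; such a margin covers the correction alone and says nothing of how accurate either reaction energy is. For this step the count of molecules alone leads to -50.6 kcal/mol, the calculation to -49.7 kcal/mol: a gap of 0.9 kcal/mol, inside the count's margin of 2.0 kcal/mol. The class's rule yields -68.7 kcal/mol plus 19.4 kcal/mol, that is -49.3 kcal/mol, and leaves 0.4 kcal/mol to the computed -49.7 kcal/mol: inside the class's margin of 1.1 kcal/mol; on this step the class's rule is the closer of the two.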